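Bonds first: in `C(Oc1[c:2]c2c(oc3c2c(oc2ccccc23)=O)cc1CN1CCCCC1)[CH:5]=[CH2:9]>>c1(c2OC[C@H:5]([c:2]2c2c(oc3c4ccccc4oc(c23)=O)c1)[CH2:9])CN1CCCCC1` one bond has to be made, C5-C2, and none has to be broken. C9-C5 turns into a single bond.

In kind, the step is a five-membered ring closure by an aryl radical on an allyl group.

What sits at the reacting atoms? C2 is the ring carbon that carries the unpaired electron, and it bears no hydrogen. One neighbour of C2 bears the ether oxygen of the allyl group; the other is a ring-fusion carbon. C5 is the inner carbon of the allyl group, bonded to the methylene next to the oxygen and to C9, the terminal methylene. In the product C9 is the radical centre, a methylene outside the new ring. The methylene that carries the piperidine ring stands on the aromatic ring, next to the oxygen-bearing carbon.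

How far apart are C5 and C2 at the saddle point, and how far has the allyl double bond stretched there? The double bond enters with a C9-C5 distance of 1.32 Å at the reactant end. The calculation returns a C5-C2 distance of 2.38 Å at the transition state and C9-C5 measuring 1.34 Å at the saddle. Those two bonds come out in the product as C5-C2 measuring 1.52 Å at the path's end and C9-C5 measuring 1.49 Å at the path's end.

How high is the barrier to this closure? For the energies, counting starts at the reactant-side minimum, in gas-phase electronic energy. Behind the structures and energies stands OrbMol v2, a neural network potential. The closure has a barrier of 2.0 kcal/mol. The path began from one starting conformer.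

And where does the step come out? It comes with a -36.4 kcal/mol reaction energy from one end of the path to the other. The potential was built to copy ωB97M-V in def2-TZVPD.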